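`C[C:8]#[N+:2][S-:7].C[C:3](c1ncco1)=[O:1]`

In the nitrile sulfide, C8 carries a methyl group and is triple-bonded to N2, which bears the formal positive charge; S7, bonded to N2, bears the formal negative charge. In the partner, the carbonyl carbon C3 carries a methyl group and an oxazole ring and is double-bonded to O1. The reaction as drawn is `C[C:8]#[N+:2][S-:7].C[C:3](c1ncco1)=[O:1]>>C[C:8]1=[N:2][S:7][C@@:3](C)(c2ncco2)[O:1]1`. As drawn, from left to right, this step is a 1,3-dipolar cycloaddition of a nitrile sulfide to a carbonyl group. Two bonds form, C8-O1 and S7-C3. O1-C3 drops to a single bond, and C8-N2, drawn triple on the left, is drawn double on the right. The oxazole ring stands on C3 on both sides of the arrow.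

How high is the saddle point on the way to this product? And is that height a single number, or does it depend on the kind of energy quoted? Throughout, barriers are counted from the separated molecules; unless something else is named they are given in electronic energy, in the gas phase, at ωB97M-V/def2-TZVP//B3LYP-D3(BJ)/def2-SVP. The calculation finds a 4.2 kcal/mol barrier in electronic energy above the separated molecules at ωB97M-V/def2-TZVP//B3LYP-D3(BJ)/def2-SVP in the gas phase.

What happens once the molecules are allowed to vibrate? Zero-point energy is the vibrational energy that a molecule retains even at absolute zero. With this term the saddle point stands at a 5.3 kcal/mol barrier in electronic energy with zero-point energy above the separated molecules at ωB97M-V/def2-TZVP//B3LYP-D3(BJ)/def2-SVP in the gas phase. Enthalpy is the next kind of energy, and here the saddle point stands at a 4.7 kcal/mol barrier in enthalpy above the separated molecules at ωB97M-V/def2-TZVP//B3LYP-D3(BJ)/def2-SVP in the gas phase. Going from electronic energy to enthalpy at B3LYP-D3(BJ)/def2-SVP in the gas phase moves the barrier, counted from the separated molecules, by 0.5 kcal/mol, which counts as about the same.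

What does free energy make of the same saddle point? The computed value is a 17.4 kcal/mol barrier in free energy (harmonic, 1 atm) above the separated molecules at ωB97M-V/def2-TZVP//B3LYP-D3(BJ)/def2-SVP in the gas phase. Going from electronic energy to free energy (harmonic, 1 atm) at B3LYP-D3(BJ)/def2-SVP in the gas phase raises the barrier, counted from the separated molecules, by 13.2 kcal/mol. The treatment of the low modes is the next choice, and it leads to a 17.9 kcal/mol barrier in free energy (low modes after Grimme, 1 atm) above the separated molecules at ωB97M-V/def2-TZVP//B3LYP-D3(BJ)/def2-SVP in the gas phase.

The standard state is the remaining choice. With harmonic modes the calculation arrives at a 15.5 kcal/mol barrier in free energy (harmonic, 1 M) above the separated molecules at ωB97M-V/def2-TZVP//B3LYP-D3(BJ)/def2-SVP in the gas phase. With the low modes after Grimme the value is a 16.0 kcal/mol barrier in free energy (low modes after Grimme, 1 M) above the separated molecules at ωB97M-V/def2-TZVP//B3LYP-D3(BJ)/def2-SVP in the gas phase.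

Where does the path end? The step has a reaction energy of -18.5 kcal/mol in electronic energy between the minima at the two ends of the path at B3LYP-D3(BJ)/def2-SVP in the gas phase. It has a reaction energy of -28.2 kcal/mol in electronic energy between the minima at the two ends of the path at ωB97M-V/def2-TZVP//B3LYP-D3(BJ)/def2-SVP in the gas phase.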